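`CCC[N+:1](=[CH2:4])[C-:7](C(C)=O)[C:8](C)=[O:5]`

A: Look at the groups on the reacting atoms. N1 carries a propyl group, a double bond to the methylene carbon C4 and a single bond to C7. C7 in turn bears two acetyl groups, and one of them is labelled: its carbonyl carbon is C8, its oxygen is O5, and C8 also holds a methyl group. As drawn, N1 has a formal positive charge and C7 a formal negative charge.

B: Show me the step.

A: In full: `CCC[N+:1](=[CH2:4])[C-:7](C(C)=O)[C:8](C)=[O:5]>>CCC[N:1]1[CH2:4][O:5][C:8](C)=[C:7]1C(C)=O`

A: The step drawn here, read from left to right, is a ring closure of an acyl azomethine ylide to a 4-oxazoline.

B: Which bonds does the drawing ask to change?

A: C4-O5 forms. N1-C4 drops to a single bond, C8-O5 drops to a single bond, and C7-C8 rises to a double bond. The drawn product has a five-membered ring holding one nitrogen and one oxygen, and its formal charges are gone. The second acetyl group stays a substituent on that ring.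

B: So the atoms to follow are C4 and O5. What is the reference for the numbers?

A: Energies are given in electronic energy at B3LYP-D3(BJ)/def2-SVP in the gas phase, unless something else is named, and a barrier is counted from the minimum at the reactant end of the path. Also, by bond order is meant the Wiberg bond order in the IAO basis.

B: Then take the new bond along the path.

A: The atoms to look at are C4 and O5. 2% into the stretch of the path in which the bonds change, the electronic energy at B3LYP-D3(BJ)/def2-SVP in the gas phase stands at 0.5 kcal/mol above the minimum at the reactant end of the path; C4-O5 is 2.39 Å long (bond order 0.16).

B: Where does the transition state lie?

A: The transition state lies at 42% of the stretch of the path in which the bonds change.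

B: How high is the barrier?

A: The calculation gives a barrier of 1.8 kcal/mol in electronic energy above the minimum at the reactant end of the path at B3LYP-D3(BJ)/def2-SVP in the gas phase. Next to it stands a barrier of 1.4 kcal/mol in electronic energy above the minimum at the reactant end of the path at ωB97M-V/def2-TZVP//B3LYP-D3(BJ)/def2-SVP in the gas phase.

B: How far have the bond changes come at that saddle point?

A: Judged by how far the bond changes have come, the transition state is early. Along the path the bonds change in one stage. The transition state is s-cis: the non-reacting carbonyl group on C7 has its oxygen on the same side of its bond to C7 as the forming double bond C7-C8.

B: How far along the stretch does C4-O5 get through its change?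

A: C4-O5 reaches half of its change at 59% of the stretch of the path in which the bonds change.

B: And past the transition state, what do C4 and O5 show?

A: 73% into the stretch of the path in which the bonds change, the electronic energy at B3LYP-D3(BJ)/def2-SVP in the gas phase stands at 1.4 kcal/mol below the minimum at the reactant end of the path; C4-O5 is 1.75 Å long (bond order 0.64). The point at 73% of that stretch is not the path's end: its energy stands 9.0 kcal/mol above the minimum at the product end of the path. The calculation finds a reaction energy in electronic energy between the minima at the two ends of the path at B3LYP-D3(BJ)/def2-SVP in the gas phase that comes to -10.4 kcal/mol.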